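`C[N-:9][N+:2]#[C:3]C(F)(F)F.CNC(=O)[CH:8]=[CH2:6]`

Note to self, for when I reread this: start with the substituents. One reactant is a chain of N9, N2 and C3. N9 at one end carries a methyl group and the formal negative charge, N2 in the middle carries the formal positive charge, and C3 at the other end carries the trifluoromethyl group. The other reactant has a carbon-carbon double bond between C8 and C6. C8 carries the carbonyl of the methylamide group and one hydrogen, and C6 is a bare methylene end.

The reaction as drawn: `C[N-:9][N+:2]#[C:3]C(F)(F)F.CNC(=O)[CH:8]=[CH2:6]>>CNC(=O)[C@@H:8]1[N:9](C)[N:2]=[C:3](C(F)(F)F)[CH2:6]1`

Now read the labels across the arrow. On the left, C3 has a triple bond to N2 and the trifluoromethyl group as its other neighbour. N9 has two neighbours, the methyl carbon and N2. On the right, C3-C6 is a new bond and N9-C8 is a new bond, so two bonds form in the same step. The methylene end goes to the carbon of the chain, and the amide-bearing C8 goes to the methylated nitrogen. C3-N2 drops to a double bond. C6-C8 drops to a single bond.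

The product has a ring of five atoms, and going around it gives C8, N9, N2, C3, C6. The trifluoromethyl group stays on C3, which is now the carbon of the ring's carbon-nitrogen double bond. The methyl group stays on N9, and the methylamide group stays on C8, right next to N9. C6 lies between C3 and C8 as the ring's one methylene. C8 is a stereocentre in the product as drawn, and both formal charges are gone from the drawing. At the saddle point the calculation has the reacting atoms N9, N2, C3, C6 and C8 in a ring of five atoms, with the carbonyl of the methylamide group s-trans to the reacting C6-C8 double bond.

Each number in a solvent rests on single points at the gas-phase geometries, in electronic energy at B3LYP-D3(BJ)/def2-SVP, and is set against the gas phase; the barrier is counted from the complex of the two partners; up to 0.5 kcal/mol counts as about the same. The step comes out with a barrier of 5.7 kcal/mol in the gas phase. The conductor-like model lowers the barrier by 0.2 kcal/mol in acetonitrile and lowers it by 0.1 kcal/mol in toluene: both count as about the same as in the gas phase. SMD lowers the barrier by 0.2 kcal/mol in acetonitrile and lowers it by 0.1 kcal/mol in toluene: both count as about the same as in the gas phase. Which of the two continuum models is used, the conductor-like one or SMD, moves the barrier by no more than 0.5 kcal/mol for either solvent. Charges are IAO charges. The labelled atoms are N9, N2 and C3 of the chain and C8 and C6 of the alkene; at them C3-C6 and N9-C8 form, C3-N2 drops to a double bond, and C6-C8 drops to a single bond. Signs aside, the labelled atoms bear 0.13 e less charge at the transition state than at the reactant end of the path. Take 100 steps computed alike whose labelled atoms bear over 0.10 e less charge, signs aside, at the transition state: acetonitrile in the conductor-like model lowers the barrier in 31 of them, leaves it about the same in 37 and raises it in 32; this step is among the 37 with about the same barrier; in SMD acetonitrile leaves this step's barrier about the same.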